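What did the forecaster have in front of it, and what was missing? It had the drawn reactant `[CH3:4][C:3](=O)NNC[OH:9]`, the two products `O=C1NNCO1` and `C`, and the list of bonds that change. It had no geometry, no energy and no bond order. Whatever it said about the saddle point had to come from the drawing alone.

The drawing says this much. An acetyl group hangs on a hydrazine unit, and the far nitrogen carries a hydroxymethyl group. O9-H9 breaks and C4-C3 breaks. C3-O9 forms, which gives a ring of five atoms in the drawn product. C4-H9 forms, and the methyl group leaves as methane. The reacting atoms H9, C4, C3 and O9 make up a ring of four atoms at the transition state.

How did the reasoning run from there? The forecaster reasoned that a methyl group is a very poor leaving group, and it thought that C4 could depart only if H9 reached it in the same motion. It expected acute angles in the four-membered arrangement, and it expected these to cost energy. The forecaster argued that the neighbouring nitrogen would make C3 less ready to accept the incoming oxygen. It judged that the new ring would offer no compensation to speak of. The forecaster concluded that the barrier would be essentially intrinsic, and its estimate was set on that reasoning. For the geometry it expected the new carbon-oxygen contact to be still long at the saddle point. The forecaster pictured the hydrogen roughly midway between its two partners, with its distance to C4 expected to lie somewhat beyond a normal bond of that type. The forecaster thought that bond making and bond breaking would be balanced, so it expected a central transition state.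

What has to be known before any of this can be weighed? The geometry comes before the energy. Where is the hydrogen at the saddle point? The optimised structure has C4-H9 at 1.36 Å at the transition state, against C4-H9 at 1.10 Å at the product end of the path. On that distance, the blind forecast of 1.45 Å for C4-H9 at the transition state was 0.09 Å too long, which counts as a hit. The hydrogen's other partner is O9, and the calculation finds O9-H9 at 1.27 Å, starting from O9-H9 at 0.97 Å at the reactant end of the path.

How close has the oxygen come to the carbonyl carbon? The computed saddle point shows C3-O9 at 1.88 Å at the transition state, and the closed ring ends with C3-O9 at 1.37 Å at the product end of the path. The blind forecast of 1.95 Å for C3-O9 at the transition state was 0.07 Å too long, which counts as a hit. The bond to the departing methyl group stands as C4-C3 at 2.07 Å, and it began as C4-C3 at 1.52 Å at the reactant end of the path.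

Lengths of different kinds of bond are awkward to set side by side. A common scale is needed: by bond order is meant the Wiberg bond order in the IAO basis, by charge the IAO charge, at B3LYP-D3(BJ)/def2-SVP. On that scale, C4-H9 has made 43% of its change in bond order at the transition state, and C3-O9 has made 37% of its change in bond order. For the two bonds that are given up, O9-H9 has made 59% of its change in bond order, and C4-C3 has made 64% of its change in bond order. By this measure bond breaking runs ahead of bond making, whereas the forecaster had expected them to be balanced. Where does that leave the four as a group? In the calculation, on average the four forming and breaking bonds stand at 51% of their change in bond order. As to where the saddle point sits along the path, the blind forecast that the transition state would be central holds: this is a central transition state.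

Does charge gather on the methyl carbon while it leaves? The analysis has C4 with a charge of -0.44 e at the reactant end of the path and C4 with a charge of -0.61 e at the transition state. For the carbon it leaves, the values are C3 with a charge of 0.42 e at the reactant end of the path and C3 with a charge of 0.51 e at the transition state.

The height of the climb remains, and a convention must be fixed for it: the level is ωB97M-V/def2-TZVP//B3LYP-D3(BJ)/def2-SVP in the gas phase and the energies are given in electronic energy, unless something else is named; a barrier is counted from the minimum at the reactant end of the path. What lies at the end of the path? The two end points are linked by a reaction energy in electronic energy between the minima at the two ends of the path at ωB97M-V/def2-TZVP//B3LYP-D3(BJ)/def2-SVP in the gas phase that comes to -1.3 kcal/mol. How high is the saddle point itself? The calculation gives a barrier of 83.2 kcal/mol in electronic energy above the minimum at the reactant end of the path at ωB97M-V/def2-TZVP//B3LYP-D3(BJ)/def2-SVP in the gas phase. Set beside this number, the blind forecast of 70.0 kcal/mol for the barrier in electronic energy above the minimum at the reactant end of the path at ωB97M-V/def2-TZVP//B3LYP-D3(BJ)/def2-SVP in the gas phase was 13.2 kcal/mol too low.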